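Show me the structures before anyone talks of energies. Begin at the reactant end of the path, before any bond has started to change, and read the step as drawn: `N#C[C:6]1(C#N)[CH2:2][N:1]1c1ccc(-c2ccoc2)cc1>>N#C[C-:6](C#N)[N+:1](c1ccc(-c2ccoc2)cc1)=[CH2:2]`. On the left, N1, C2 and C6 make up a three-membered ring. N1 carries the aryl group, a benzene ring with a furan ring at its far end. C2 is a methylene carbon. C6 holds two cyano groups. On the right that ring is open: C2 is joined to N1 alone among the heavy atoms, N1 has a formal positive charge, and C6 has a formal negative charge, still with both cyano groups and still bonded to N1. The two formal charges cancel, so the right side is neutral overall, like the left. On both sides the furan ring and the benzene ring stay as they are.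

As drawn, from left to right, this step is a ring opening of an aziridine to an azomethine ylide. One bond breaks, C6-C2, and N1-C2 rises to a double bond. C6-C2 is a ring bond on the left and has no counterpart on the right. The drawing stops at connectivity; what the change costs has to come from the calculation.

What follows is electronic energy at B3LYP-D3(BJ)/def2-SVP in the gas phase wherever nothing else is named, with each barrier counted from the minimum at the reactant end of the path. Also, by bond order is meant the Wiberg bond order in the IAO basis, by charge the IAO charge.

Now take C6-C2 and trust its numbers alone. Where does it stand, and at what energy, at a point close to the reactant end of the path? At 6% of the stretch of the path in which the bonds change the electronic energy at B3LYP-D3(BJ)/def2-SVP in the gas phase is 9.6 kcal/mol above the minimum at the reactant end of the path, with C6-C2 at 1.62 Å (bond order 0.85). The path runs in one stage.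

Where does the transition state lie? The transition state comes at 63% of the stretch of the path in which the bonds change. Judged by how far the bond changes have come, the transition state is central. At what place on the path does C6-C2 pass the midpoint of its change? C6-C2 reaches half of its change at 58% of the stretch of the path in which the bonds change. And how high does the transition state stand? The calculation gives a barrier in electronic energy above the minimum at the reactant end of the path at B3LYP-D3(BJ)/def2-SVP in the gas phase that comes to 24.0 kcal/mol. Beside it stands a barrier in electronic energy above the minimum at the reactant end of the path at ωB97M-V/def2-TZVP//B3LYP-D3(BJ)/def2-SVP in the gas phase that comes to 32.1 kcal/mol.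

What remains of C6-C2 at a point past the transition state? At 75% of the stretch of the path in which the bonds change the electronic energy at B3LYP-D3(BJ)/def2-SVP in the gas phase is 23.3 kcal/mol above the minimum at the reactant end of the path, with C6-C2 at 2.07 Å (bond order 0.41). The point at 75% of that stretch is not the path's end: its energy stands 25.2 kcal/mol above the minimum at the product end of the path. The step as a whole carries a reaction energy in electronic energy between the minima at the two ends of the path at B3LYP-D3(BJ)/def2-SVP in the gas phase that comes to -1.9 kcal/mol. This step's reaction energy is better taken from ωB97M-V/def2-TZVP, which on the same geometries gives +6.2 kcal/mol. In electronic energy the step is therefore uphill, not downhill.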